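`C[C-:1]=[N+:8]=[N:5][C:7](C)(O)[CH3:6]`

A: Five atoms make up the ring in which the bonds change: C1, N8, N5, C7 and C6. The reaction as drawn is `C[C-:1]=[N+:8]=[N:5][C:7](C)(O)[CH3:6]>>C[C:1](=[N:8]/[N:5]=[C:7](/C)O)[CH3:6]`.

B: Walk round that ring on the left-hand structure.

A: C1 carries a methyl group and the formal negative charge, and it is double-bonded to N8, which has the formal positive charge. N8 is double-bonded to N5. N5 is singly bonded to C7. C7 bears three further groups: a hydroxyl group, a methyl group and the methyl group whose carbon is C6.

B: So C6 is a methyl carbon on C7, with no drawn bond to C1. And on the right-hand side?

A: On the right C6 is a methyl carbon on C1, which now holds two methyl groups and the double bond to N8. C7 keeps its hydroxyl group and its other methyl group. The formal charges are gone.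

B: Which bonds does that change?

A: C6-C1 forms and C6-C7 breaks. N5-N8 drops to a single bond, and C7-N5 rises to a double bond. C7 and C1 are linked through N5 and N8, and that link stays in place.

B: Three things stay open. Where on the path does the transition state lie? How high is it? Do the bond changes run in one stage or in several?

A: Two conventions come in here. Unless something else is named, an energy here is an electronic energy at B3LYP-D3(BJ)/def2-SVP in the gas phase, and a barrier is counted from the minimum at the reactant end of the path. The charges are IAO charges and the bond orders are of Wiberg's kind, in the IAO basis.

B: Then the position of the transition state.

A: The transition state lies at 39% of the stretch of the path in which the bonds change, and judged by how far the bond changes have come, the transition state is central.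

B: What is there to look at in the molecule at that point?

A: C6 with its two contacts, the one to C1 and the one to C7. 39% into the stretch of the path in which the bonds change, the electronic energy at B3LYP-D3(BJ)/def2-SVP in the gas phase stands at 55.8 kcal/mol above the minimum at the reactant end of the path; C6-C1 is 2.16 Å long (bond order 0.39), C6-C7 is 1.99 Å long (0.55).

B: And the height of the climb?

A: The path has a barrier in electronic energy above the minimum at the reactant end of the path at B3LYP-D3(BJ)/def2-SVP in the gas phase that comes to 55.8 kcal/mol. Right beside it stands a barrier in electronic energy above the minimum at the reactant end of the path at ωB97M-V/def2-TZVP//B3LYP-D3(BJ)/def2-SVP in the gas phase that comes to 54.7 kcal/mol.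

B: Now the stages.

A: Along the path the bonds change in one stage. C6-C1 is half changed at 47% of the stretch of the path in which the bonds change. C6-C7 is half changed at 42% of that stretch.

B: Past the transition state, what do the same two contacts at C6 show?

A: Look at C6 once more. 99% into the stretch of the path in which the bonds change, the electronic energy at B3LYP-D3(BJ)/def2-SVP in the gas phase stands at 0.9 kcal/mol above the minimum at the reactant end of the path; C6-C1 is 1.72 Å long (bond order 0.95), C6-C7 is 2.46 Å long (0.03). The point at 99% of that stretch is not the path's end: its energy stands 45.9 kcal/mol above the minimum at the product end of the path. The calculation gives a -45.0 kcal/mol reaction energy in electronic energy between the minima at the two ends of the path at B3LYP-D3(BJ)/def2-SVP in the gas phase.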